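Problem: for the addition `C[C:6](=O)[OH:3].C[C:5]#[N:1]>>C/[C:5](=[N:1]/[C:6](C)=O)[OH:3]`, how high is the barrier, and is the transition state early, central or late? The convention of the answer is this: unless something else is named, an energy here is an electronic energy at B3LYP-D3/TZVP in the gas phase, and a barrier is counted from the separate reactants, each as the data set optimised it on its own. The RGD1 data set reports no path followed from this saddle point at a DFT level; it assigned the saddle point to this reaction with a trained classifier; the energies, at B3LYP-D3/TZVP, are the set's own, and the bond orders and charges are ours, at B3LYP-D3(BJ)/def2-SVP on the set's geometries.

Solution. The structures come before any number. The reactants are `C[C:6](=O)[OH:3]` and `C[C:5]#[N:1]`, two neutral closed-shell molecules, and the product side is one molecule, `C[C:6](=O)/[N:1]=[C:5](/C)[OH:3]`. In the acid, C6 is the carbonyl carbon and O3 the hydroxyl oxygen bonded to it; in the nitrile, C5 and N1 are the two atoms of the triple bond. In the product O3 sits on C5 with its hydrogen, and the acetyl group sits on N1. So C6-N1 forms, O3-C5 forms, C6-O3 breaks, and C5-N1 drops to a double bond. The four reacting atoms make a ring of four at the saddle point: the acetyl group and the hydroxyl group add across the triple bond.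

How high should such a barrier be? The forecaster reasoned that both new contacts are demanding. It reasoned that the nitrile nitrogen is a poor donor toward the carbonyl carbon of an acid, whose electrophilic character the forecaster thought to be softened by the hydroxyl group. The nitrile carbon was thought to be only weakly electrophilic, and the oxygen would have to attack it while bonded to C6 and carrying its hydrogen. In the forecaster's view the angles at N1 and O3 would be pinched in a ring of four, so the barrier should lie above that of six-centred additions. The calculation gives a 50.7 kcal/mol barrier in electronic energy at B3LYP-D3/TZVP in the gas phase (above the separate reactants, each as the data set optimised it on its own). On the height: the blind forecast of 40.0 kcal/mol for the barrier in electronic energy at B3LYP-D3/TZVP in the gas phase (above the separate reactants, each as the data set optimised it on its own) came out 10.7 kcal/mol too low.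

The two sides of the reaction are set against each other next. The calculation gives a reaction energy of -14.1 kcal/mol in electronic energy at B3LYP-D3/TZVP in the gas phase (between the molecules of the two sides, each as the data set optimised it on its own). For the back reaction it gives a 64.9 kcal/mol reverse barrier in electronic energy at B3LYP-D3/TZVP in the gas phase (above the product as the data set optimised it on its own).

What does the ring look like at the saddle point? The forecaster pictured the acyl carbon as roughly tetrahedral between its oxygen and nitrogen partners. It reasoned that acyl transfer usually has an addition-dominated arrangement, so the new bond to nitrogen should be short and well advanced, while the bond to the leaving oxygen should be lengthened but not stretched out. The optimised geometry has 1.87 Å for C6-N1 and 1.84 Å for O3-C5 and 1.80 Å for C6-O3 at the transition state. On the forming bond at the acyl carbon: the forecast of 1.65 Å for C6-N1 came out 0.22 Å too short. On the breaking bond: the forecast of 1.85 Å for C6-O3 came out 0.05 Å too long, which counts as a hit.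

How far has each bond come? A word on the measure: by bond order is meant the Wiberg bond order in the IAO basis, by charge the IAO charge, at B3LYP-D3(BJ)/def2-SVP on the data set's geometries. The breaking bond is taken up with its share: C6-O3 has made 58% of its change in bond order at the transition state. For the two forming bonds, C6-N1 has made 37% of its change in bond order, and O3-C5 has made 35% of its change in bond order. Set against the breaking bond: at the transition state, C6-N1 is less advanced than C6-O3, and C6-O3 is further along than O3-C5 at the transition state. The nitrile bond appears as C5-N1 with a bond order of 2.34 at the transition state. Over the ring, the three forming and breaking bonds have made 43% of their change in bond order on average, and the analysis assigns a synchronicity of 0.83 at the transition state. On the position of the saddle point: this is a central transition state.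

In short: a barrier of 50.7 kcal/mol in electronic energy at B3LYP-D3/TZVP in the gas phase (above the separate reactants, each as the data set optimised it on its own); a central transition state. A second calculation, at the more reliable ωB97M-V/def2-TZVP//B3LYP-D3(BJ)/def2-SVP and with each molecule at its lowest located minimum, gives this step a forward barrier of 57.8 kcal/mol.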